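Which bonds change in the step `c1(-c2c3c(N)ncnc3n(C3Cc4ccccc4C3)n2)[c:2]c(OC[CH:9]=[CH2:3])c(C)cc1>>c1c([c:2]2c(c(c1)C)OC[C@@H:9]2[CH2:3])-c1c2c(N)ncnc2n(C2Cc3ccccc3C2)n1`, what does its transition state look like, and how high is its barrier?

C9-C2 has to form, and C3-C9 drops to a single bond; the drawn structures show no bond that breaks. This is a five-membered ring closure by an aryl radical on an allyl group. The radical centre is C2, an aryl carbon with no hydrogen drawn on it. One ring neighbour of C2 bears the oxygen of the allyl ether, and the other bears the fused nitrogen heterocycle. From that oxygen the chain runs through a methylene group to C9, which is doubly bonded to the terminal carbon C3. In the product C9 is a member of the new ring, which also holds C2, the oxygen-bearing ring carbon, the oxygen and the methylene group. C3 stands outside that ring as a methylene radical centre on C9.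

Two questions are open: how far apart are C9 and C2 in the transition state, and how much has C3-C9 stretched there? The optimised structure has C9-C2 at 2.33 Å at the saddle point and C3-C9 measuring 1.34 Å at the saddle. Set beside this stands C3-C9 measuring 1.32 Å at the path's reactant end. The new ring carries a C9-C2 length of 1.52 Å at the path's product end, next to C3-C9 measuring 1.49 Å at the product end of the path.

Now the energies: numbers mean gas-phase electronic energy, counted from the reactant-side minimum. Both energies and geometries were obtained with a neural network potential named OrbMol v2. How high is the climb to the transition state? The computation gives a barrier of 2.6 kcal/mol. And where does the step finish? Its energy balance is a -35.6 kcal/mol reaction energy, between the minima at either end. A single starting conformer stands behind the barrier. The potential approximates ωB97M-V/def2-TZVPD.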